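How high is the barrier for turning this amide arm over?

Here is the drawing: `CC1=C(C(=O)Nc2nc(C)cs2)C(c2ccco2)[C:5]([C:2](=[O:1])[NH:6][c:7]2scc(C)[n:3]2)=C(C)N1`. A dihydropyridine ring carries a furan ring, two methyl groups and two amide arms, and each arm ends in a methylthiazole ring. Label check: O1 sits on C2, C5 is the ring carbon holding that carbonyl, and N6 carries H6 and the thiazole carbon C7, which is bonded to sulfur and N3. The moving part is C2-N6. The motion is a rotation about the carbon-nitrogen bond of an N-aryl amide. H6 and C7 trade places: H6 is on the side of O1 at the outset, C7 at the finish. The origin of both geometries and energies is the neural network potential OrbMol v2. Blind forecast first, reasons only.

The forecaster read H6 beside O1 at the outset as the unusual form of the amide, with C7 pointing back toward C5 and the crowded ring, its methyl and its furyl-bearing carbon. That start looked strained, probably somewhat twisted, and it lacked the contact available later. The finish looked like the ordinary secondary amide, where the thiazole could lie flat with its sulfur beside O1 in a mildly attractive contact, clear of the bulky side, and the forecaster placed it clearly below the start. The barrier seemed modest for an amide, as the nitrogen shared its lone pair with the electron-poor thiazole while the enamine push through C5 already fed the carbonyl. The forecaster estimated the climb from the stable end first, then took off the gap to get the figure from the raised start. At the top the lone pair was pictured leaving the carbonyl, which left C2-N6 as nearly a single bond.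

Now the calculation. Counting starts at the first minimum, in gas-phase electronic energy. The profile opens with a climb of 12.0 kcal/mol to the saddle point. The barrier rests on one starting conformer. The second minimum sits 3.8 kcal/mol below the first. The same profile holds a return barrier of 15.8 kcal/mol. The potential imitates ωB97M-V in def2-TZVPD. The guess of 12.0 kcal/mol for the barrier met the computed value. The forecast of -5.0 kcal/mol for end minus start was 1.2 kcal/mol too low.

Now the geometry. The torsion angle O1-C2-N6-H6 moves from about 5° at the outset to 80° at the top and to about 170° at the finish. The dihedral angle O1-C2-N6-C7 reads -59° at the top, against about -160° at the outset and about 0° at the finish. At the top H6 and C7 straddle the carbonyl plane and lean toward O1. At the top C2-N6 measures 1.46 Å; it is 1.39 Å at the outset and 1.37 Å at the finish. The guess for the axis at the saddle point, 1.44 Å, was 0.02 Å too short. The sum of the three bond angles at N6 reads about 345° at the top, against 358° at the outset and 359° at the finish. C2-O1 runs from 1.22 Å through 1.21 Å at the top to 1.22 Å. Two neighbouring bonds join in. C5-C2 turns as well on the way. A turn about N6-C7 comes with the motion. The tilt about N6-C7, counted from flat, goes from about 35° at the outset to about 35° at the top and to about 5° at the finish. One last note for the margin. Only one of the two paths over the top was followed.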